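Begin with what the forecaster could see: the structures, the bonds that change, and what was asked. It could see no number from any calculation, so for a moment you sit in the same seat.

Here is the step as drawn: `c1c2c([n:9]ncc2Nc2cc(Br)ccc2)ccc1.C(=C)[CH2:6][Br:2]>>N(c1c2c(cccc2)[n+:9]([CH2:6]C=C)nc1)c1cccc(Br)c1.[Br-:2]`. What happens here is a substitution of halide by the ring nitrogen of a pyridine-type ring.

What can you read off? The substrate carries N9, and the allyl bromide carries C6 and Br2. On the right, N9-C6 forms and C6-Br2 breaks, N9 bears a positive formal charge, and Br2 stands as bromide.

How did the forecaster reason from there? It reasoned that the in-plane lone pair of N9 would attack C6 from behind and push bromide out in one concerted step. It pictured two neutral molecules pulling apart into a cation and an anion, with nothing nearby to stabilise that growing separation of charge. The forecaster argued that the charges would have to be pulled apart before the system gained much. It concluded that the transition state should be late and strongly polarised. So it expected the carbon-bromine bond to be well stretched and the new nitrogen-carbon bond to be fairly advanced.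

And the height of the barrier? The forecaster expected several features to bring it down. The allyl pi system should stabilise the nearly planar carbon at the saddle point, and bromide should leave readily. The anilino group should push electron density through the ring toward N9. The forecaster thought the large ring framework would hold the developing charge and add attraction to the allyl bromide. The adjacent ring nitrogen should work against this by withdrawing electrons. The forecaster guessed one figure for the barrier and one for each changing bond.

Now turn to the calculation. Both geometries and energies stem from a neural network potential named OrbMol v2. Values are gas-phase electronic energy, measured from the isolated molecules, except where stated.

How high is the climb? The step has a barrier of 26.0 kcal/mol. The blind guess of 15.0 kcal/mol for the barrier came out 11.0 kcal/mol too low. The path started from a single initial conformer.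

What does the saddle point look like? The computed structure shows an angle N9-C6-Br2 of 168° in the transition structure. GFN2-xTB supplied both the charges and the Wiberg bond orders. In that structure you find N9-C6 with a bond order of 0.46 at the saddle and C6-Br2 with a bond order of 0.33. The substrate has given up charge at the transition state, and the allyl bromide has taken up charge at the transition state.

Now the two lengths. Take C6-Br2, the bond that breaks. Its pictures give C6-Br2 of length 1.96 Å at the start of the path and C6-Br2 measuring 2.61 Å in the transition structure. The forecast of 2.50 Å for C6-Br2 ended up 0.11 Å too short.

Then N9-C6, the bond that forms. The computation yields N9-C6 measuring 1.47 Å at the path's product end and N9-C6 measuring 1.90 Å at the saddle. The guess of 2.05 Å for N9-C6 turned out 0.15 Å too long. The potential approximates ωB97M-V with def2-TZVPD.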